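In `C=C[N:1]=[N+:7]=[N-:8].Fc1cccc([C:4]#[CH:2])c1>>C=C[n:1]1[n:7][n:8][cH:2][c:4]1-c1cccc(F)c1`, the vinyl group sits on N1 of the azide and the fluorophenyl ring sits on C4 of the alkyne, while the neighbouring C2 carries a hydrogen. The azide's three nitrogens are N1, N7 and N8, with the positive formal charge on N7 and the negative one on N8 as drawn. The triple bond of the alkyne joins C4 and C2. The step drawn here, read from left to right, is a 1,3-dipolar cycloaddition of an azide to an alkyne. Two bonds form, N1-C4 and N8-C2. The product `C=Cn1nncc1-c1cccc(F)c1` holds a five-membered ring of three nitrogens and two carbons, with the vinyl group and the fluorophenyl ring on adjacent ring atoms.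

The forecaster reasoned that the addition would be slow because both linear partners would have to distort before bonding could begin. One would expect the vinyl group on N1 to narrow the azide's frontier orbital gap slightly and the aryl group on C4 to make the alkyne a somewhat better partner. The forecaster argued that the two groups would press on each other in the transition state and partly offset that advantage. The forecaster reasoned that giving up a high-energy triple bond and gaining a stabilised ring would make the reaction strongly exothermic.

Here the level is ωB97M-V/def2-TZVP//B3LYP-D3(BJ)/def2-SVP in the gas phase, energies are told in electronic energy and a barrier is measured from the separated molecules, save where something else is named. The calculation gives a barrier of 19.9 kcal/mol at ωB97M-V/def2-TZVP//B3LYP-D3(BJ)/def2-SVP in the gas phase, in electronic energy, above the separated molecules. On the height of that saddle point, the blind forecast of 26.0 kcal/mol for the barrier in electronic energy above the separated molecules at ωB97M-V/def2-TZVP//B3LYP-D3(BJ)/def2-SVP in the gas phase was 6.1 kcal/mol too high.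

How far does that number move with the level of theory? Level after level on the same structures (the saddle point and the minima on both sides, from B3LYP-D3(BJ)/def2-SVP), the barrier in electronic energy above the separated molecules in the gas phase reads 13.5 kcal/mol at B3LYP-D3(BJ)/def2-SVP, 18.3 kcal/mol at B3LYP/6-31G(d), 22.6 kcal/mol at M06-2X/def2-TZVP, 18.0 kcal/mol at ωB97X-D/def2-SVP and 19.9 kcal/mol at ωB97M-V/def2-TZVP. Against the level that supplied the geometries, from B3LYP-D3(BJ)/def2-SVP to B3LYP/6-31G(d)//B3LYP-D3(BJ)/def2-SVP the barrier, counted from the separated molecules, rises by 4.8 kcal/mol; both barriers are in electronic energy in the gas phase. With the same reference, from B3LYP-D3(BJ)/def2-SVP to M06-2X/def2-TZVP//B3LYP-D3(BJ)/def2-SVP the barrier, counted from the separated molecules, rises by 9.1 kcal/mol; both barriers are in electronic energy in the gas phase. A third comparison on that reference stands beside them: from B3LYP-D3(BJ)/def2-SVP to ωB97X-D/def2-SVP//B3LYP-D3(BJ)/def2-SVP the barrier, counted from the separated molecules, rises by 4.5 kcal/mol; both barriers are in electronic energy in the gas phase.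

The geometry's level reports a reaction energy of -64.5 kcal/mol at B3LYP-D3(BJ)/def2-SVP in the gas phase, in electronic energy, between the minima at the two ends of the path. The step then delivers a reaction energy of -66.4 kcal/mol at ωB97M-V/def2-TZVP//B3LYP-D3(BJ)/def2-SVP in the gas phase, in electronic energy, between the minima at the two ends of the path. The calculation adds a reaction energy of -70.8 kcal/mol at ωB97M-V/def2-TZVP//B3LYP-D3(BJ)/def2-SVP in the gas phase, in electronic energy, between the separate, relaxed molecules of the two sides. The blind forecast of -55.0 kcal/mol for the reaction energy in electronic energy between the separate, relaxed molecules of the two sides at ωB97M-V/def2-TZVP//B3LYP-D3(BJ)/def2-SVP in the gas phase was 15.8 kcal/mol too high.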